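We begin with the ring of six reacting atoms at the saddle point, and to find them we write the step out in full: `C[C:6](=[CH2:2])[C:8](F)=[CH2:1].CN(C)C(=O)C[CH:3]=[O:5]>>CN(C)C(=O)C[C@@H:3]1[CH2:1][C:8](F)=[C:6](C)[CH2:2][O:5]1`. Walking round that ring, we pass C1, C8, C6 and C2 of the diene, then O5 and C3 of the aldehyde. The step drawn here, read from left to right, is a hetero-Diels-Alder reaction of a diene with a heterodienophile. Let us read the ends. C1 is the methylene end on C8, the carbon that bears fluorine. C2 is the methylene end on C6, the carbon that bears the methyl group. C3 is the aldehyde carbon, and a methylene links it to the dimethylamide group.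

Two bonds form, C1-C3 and C2-O5. C8-C6 rises to a double bond, while C1-C8, C6-C2 and C3-O5 each drop to a single bond. The drawn product, `C[C:6]1=[C:8](F)[CH2:1][C@@H:3](CC(=O)N(C)C)[O:5][CH2:2]1`, is a six-membered ring that holds O5. The saddle point has the exo shape.

The saddle point and the minima on both sides were optimised at B3LYP-D3(BJ)/def2-SVP, and every other level we use today is a single point on those geometries. That leaves us with open questions on the board. How high is the barrier? How much energy separates the two sides of the arrow? And how far do these numbers differ from level to level?

The setting, unless another is named: electronic energy, B3LYP-D3(BJ)/def2-SVP, the gas phase, with a barrier measured from the separated molecules. For the climb to the saddle point, the calculation finds a barrier that comes to 15.3 kcal/mol in electronic energy above the separated molecules at B3LYP-D3(BJ)/def2-SVP in the gas phase. Across the whole step we write down a reaction energy of -29.1 kcal/mol in electronic energy between the separate, relaxed molecules of the two sides at B3LYP-D3(BJ)/def2-SVP in the gas phase.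

Now we leave the structures on the board untouched and take the next name on our list, PBE0-D3(BJ)/def2-SVP. What does the saddle point cost there? The single points give a barrier that comes to 13.3 kcal/mol in electronic energy above the separated molecules at PBE0-D3(BJ)/def2-SVP//B3LYP-D3(BJ)/def2-SVP in the gas phase. From B3LYP-D3(BJ)/def2-SVP to PBE0-D3(BJ)/def2-SVP//B3LYP-D3(BJ)/def2-SVP the barrier, counted from the separated molecules, falls by 2.0 kcal/mol; both barriers are in electronic energy in the gas phase. For the two sides of the arrow we note a reaction energy of -38.1 kcal/mol in electronic energy between the separate, relaxed molecules of the two sides at PBE0-D3(BJ)/def2-SVP//B3LYP-D3(BJ)/def2-SVP in the gas phase.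

One name remains, ωB97X-D/def2-SVP, and we ask it the same two questions. Here the saddle point stands at a barrier that comes to 18.3 kcal/mol in electronic energy above the separated molecules at ωB97X-D/def2-SVP//B3LYP-D3(BJ)/def2-SVP in the gas phase. From B3LYP-D3(BJ)/def2-SVP to ωB97X-D/def2-SVP//B3LYP-D3(BJ)/def2-SVP the barrier, counted from the separated molecules, rises by 3.0 kcal/mol; both barriers are in electronic energy in the gas phase. The step as a whole then carries a reaction energy of -35.0 kcal/mol in electronic energy between the separate, relaxed molecules of the two sides at ωB97X-D/def2-SVP//B3LYP-D3(BJ)/def2-SVP in the gas phase.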